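Notes for later, starting with the groups at the reacting atoms as drawn: `[CH2:7]=[NH+:5][CH2-:1].FC(F)[C:9]#[CH:2]>>FC(F)[C:9]1=[CH:2][CH2:7][NH:5][CH2:1]1`. As drawn, from left to right, this step is a 1,3-dipolar cycloaddition of an azomethine ylide to an alkyne. In the azomethine ylide `[CH2:7]=[NH+:5][CH2-:1]`, C7 and C1 are methylene ends, each with two hydrogens and no other substituent. N5 stands between them and carries one hydrogen. The formal plus charge sits on N5 and the formal minus charge on C1, and C7 is double-bonded to N5. The alkyne `[CH:2]#[C:9]C(F)F` has two different ends: C2 carries a hydrogen, and C9 carries the difluoromethyl group. The product `FC(F)[C:9]1=[CH:2][CH2:7][NH:5][CH2:1]1` is a five-membered ring with one nitrogen and no formal charges. Two bonds form: C7-C2 joins the double-bonded methylene end to the hydrogen-bearing alkyne carbon, and C1-C9 joins the carbanion end to the carbon with the difluoromethyl group. C7-N5 drops to a single bond, and C2-C9 drops to a double bond inside the ring. No drawn bond breaks. Electronic energies in the gas phase are used throughout; by reaction energy is meant the difference between the separate, relaxed molecules of the two sides; the geometries come from B3LYP-D3(BJ)/def2-SVP and stay the same at both levels. The reaction energy of this step is -89.4 kcal/mol at B3LYP-D3(BJ)/def2-SVP, -93.6 kcal/mol at ωB97M-V/def2-TZVP: a shift of -4.2 kcal/mol. Among the 482 steps counted for this class, the shift has its median at -3.8 kcal/mol; -5.5 kcal/mol to -1.4 kcal/mol holds eight of ten; this step, one of those counted, lies inside that span. Given a further step of the class, the class's rule gives its reaction energy at ωB97M-V/def2-TZVP as the one at B3LYP-D3(BJ)/def2-SVP less 3.8 kcal/mol, give or take 2.4 kcal/mol, that span's farthest reach from its median; the margin is on the shift between the two levels alone, not on how accurate either level is. On this step: -89.4 kcal/mol less 3.8 kcal/mol gives -93.2 kcal/mol, where ωB97M-V/def2-TZVP gives -93.6 kcal/mol, 0.4 kcal/mol away, inside the margin.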